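A: Take `CO[C:4](=[CH2:9])[O:1][CH2:2][C:3](c1ccncc1)=[CH2:6]>>CO[C:4]([CH2:9][CH2:6][C:3](c1ccncc1)=[CH2:2])=[O:1]`. C4 carries a methoxy group and stands double-bonded to the methylene end C9. O1 links C4 to C2, and C3 joins C2 to the methylene end C6. The 4-pyridyl ring sits on C3.

B: And the second member?

A: `COC(=O)O[C:3](=[CH2:6])[CH2:2][O:1][C:4](OC)=[CH2:9]>>COC(=O)O[C:3]([CH2:6][CH2:9][C:4](OC)=[O:1])=[CH2:2]` has the same labelled atoms, with the methoxycarbonyloxy group on C3 in place of the ring.

B: What has to happen?

A: C9-C6 forms and O1-C2 breaks. At the transition state the reacting atoms form a ring of six atoms, a chair. As drawn, C4-O1 rises to a double bond and C2-C3 rises to a double bond, while C3-C6 drops to a single bond and C9-C4 drops to a single bond. C3 is bonded to C2 and to C6, so the varied group sits on an atom next to C2, which loses a bond, and next to C6, which gains one.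

B: What would one expect from the structures alone?

A: The forecaster reasoned that the 4-pyridyl ring would stay conjugated with the allyl double bond and, mistakenly, that the ring would spread charge building on the allyl unit; such charge builds on the unit's ends and cannot delocalize into a group on the middle carbon, C3. It reasoned that the methoxycarbonyloxy group would donate only weakly and would withdraw from C3. That should destabilize the partly cationic allyl fragment. The forecaster expected the methoxycarbonyloxy member to have the slightly higher barrier. The gap should stay small since neither group would interact directly with the forming or breaking bonds. The setting, unless another is named: electronic energy, ωB97M-V/def2-TZVP//B3LYP-D3(BJ)/def2-SVP, the gas phase, with a barrier measured from the reactant at its lowest located minimum. On the order of the two barriers, the blind forecast that the 4-pyridyl member would have the lower barrier holds: the barrier in electronic energy above the reactant at its lowest located minimum at ωB97M-V/def2-TZVP//B3LYP-D3(BJ)/def2-SVP in the gas phase for the 4-pyridyl member, 23.9 kcal/mol, is lower than that for the methoxycarbonyloxy member, 25.4 kcal/mol. The blind forecast of 1.5 kcal/mol for the gap by which the 4-pyridyl member would lie below the other, both barriers taken in electronic energy above the reactant at its lowest located minimum at ωB97M-V/def2-TZVP//B3LYP-D3(BJ)/def2-SVP in the gas phase, came out exactly right, which counts as a hit.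

B: What does the one change do to the barrier?

A: In the calculation, the barrier in electronic energy above the reactant at its lowest located minimum at ωB97M-V/def2-TZVP//B3LYP-D3(BJ)/def2-SVP in the gas phase of the methoxycarbonyloxy member lies 1.5 kcal/mol above that of the 4-pyridyl member.

B: And the transition states themselves? Take the bonds one at a time.

A: The bond orders are of Wiberg's kind, in the IAO basis, at B3LYP-D3(BJ)/def2-SVP. On the forming bond, C9-C6 at the transition state of the 4-pyridyl member, 2.33 Å, is shorter than that bond at the transition state of the methoxycarbonyloxy member, 2.40 Å.

B: What share of its change in bond order has that bond made?

A: The share of its change in bond order that C9-C6 has made at the transition state of the 4-pyridyl member, 32%, and that at the transition state of the methoxycarbonyloxy member, 28%, are about the same.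

B: Then the bond that breaks, O1-C2: how long is it, and how far has it come?

A: O1-C2 at the transition state of the methoxycarbonyloxy member, 1.82 Å, is longer than that bond at the transition state of the 4-pyridyl member, 1.77 Å, and the share of its change in bond order that O1-C2 has made at the transition state of the 4-pyridyl member, 40%, is smaller than that at the transition state of the methoxycarbonyloxy member, 46%.

B: Within the methoxycarbonyloxy member, how do its two bonds stand against each other? And where on the path do the transition states lie?

A: At the transition state of the methoxycarbonyloxy member, C9-C6 is less advanced than O1-C2. The transition state is early in both members.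

B: Where does each step end?

A: Each ends at the ester drawn as product, with C9-C6 closed and O1 now a carbonyl oxygen on C4. The reaction energy in electronic energy between the reactant and the product, each at its lowest located minimum at ωB97M-V/def2-TZVP//B3LYP-D3(BJ)/def2-SVP in the gas phase for the methoxycarbonyloxy member, -38.3 kcal/mol, is lower than that for the 4-pyridyl member, -37.2 kcal/mol.

B: Does the C9-C6 distance at the transition state go along with the barrier here?

A: In this pair the lower barrier in electronic energy above the reactant at its lowest located minimum at ωB97M-V/def2-TZVP//B3LYP-D3(BJ)/def2-SVP in the gas phase goes with the shorter C9-C6 distance at the transition state.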